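`CC[C:3](C)=[C:5]=O.C[C:9]1=[CH:2]C1`

An ethyl group and a methyl group sit on C3, the terminal carbon of the ketene, and a methyl group sits on C9 of the methylcyclopropene in the step `CC[C:3](C)=[C:5]=O.C[C:9]1=[CH:2]C1>>CC[C@:3]1(C)[C:5](=O)[C@H:2]2C[C@@:9]12C`. The step drawn here, read from left to right, is a [2+2] cycloaddition of a ketene with an alkene to a cyclobutanone. The ketene is a chain of C3, C5 and oxygen joined by two cumulated double bonds. C3 carries no hydrogen, and C5 carries no substituent beyond the oxygen. The methylcyclopropene is a three-membered ring of carbon atoms, and its double bond, C2-C9, lies within that ring. An unlabelled methylene carbon completes the ring with a single bond to each of these two atoms. C2 bears one hydrogen, and C9 bears the methyl group. Between the two molecules, two bonds form. C3-C9 joins the ketene terminus to the ring carbon with the methyl group, and C5-C2 joins the central ketene carbon to the ring carbon with the hydrogen. C3-C5 drops to a single bond, and C2-C9 drops to a single bond, while the carbon-oxygen double bond stays as drawn. The product holds a new four-membered ring of C3, C5, C2 and C9, fused through C2-C9 to the three-membered ring, which keeps its methylene carbon. C5 is now a ketone carbon between C3 and C2. C3 bears ethyl, methyl, C5 and C9, and it is drawn as a stereocentre, as are C2 and C9. The geometries come from B3LYP-D3(BJ)/def2-SVP; the barriers, electronic energies in the gas phase, count from the separated molecules. At B3LYP/def2-SVP this step's barrier is 25.8 kcal/mol, at B3LYP-D3(BJ)/def2-SVP 19.1 kcal/mol: a move by -6.7 kcal/mol. In its class, 87 steps computed alike, the same change comes to -6.1 kcal/mol in the median and to between -7.0 kcal/mol and -5.3 kcal/mol in eight of ten: this step lies inside that span. For a next step of this class computed alike: add the class's median to the barrier at B3LYP/def2-SVP and allow for 0.9 kcal/mol: in eight of ten or more of these steps the sum lay that near the barrier at B3LYP-D3(BJ)/def2-SVP. This step's own sum, 19.7 kcal/mol, misses its barrier at B3LYP-D3(BJ)/def2-SVP by 0.6 kcal/mol: within the allowance; taken as it is, the barrier at B3LYP/def2-SVP misses that at B3LYP-D3(BJ)/def2-SVP by 6.7 kcal/mol; this step is itself among the 87 steps counted.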